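Let us begin with what the forecaster had in front of it: the structures, the bonds that change, the level, the medium and the question asked, and none of the calculated numbers. It had no barrier, no length and no orbital energy to lean on. We write the step on the board: `COC(=O)C[N:5](C)C.CO[CH2:3][Br:8]>>COC(=O)C[N+:5](C)(C)[CH2:3]OC.[Br-:8]`. As drawn, from left to right, this step is a Menshutkin reaction (an amine with an alkyl halide). Partner A is `COC(=O)C[N:5](C)C`, which bears N5, and partner B is `CO[CH2:3][Br:8]`, which bears C3 and Br8.

Let us read the drawing slowly. N5 carries two methyl groups and a methylene group, and that methylene leads on to the ester group. C3 is a methylene carbon between the methoxy oxygen and Br8. N5-C3 forms and C3-Br8 breaks. N5 ends up with a formal positive charge, and bromide leaves as an anion.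

Now we follow the forecaster's line of thought. The forecaster reasoned that the ester group one carbon away would pull electron density from N5. It judged N5 a reasonable nucleophile all the same. It reasoned that the oxygen on C3 would stabilise the developing positive charge through its lone pair. It judged bromide a good leaving group. The forecaster thought that the polar continuum would stabilise the charge separation and would lower the barrier. It inferred a single value for that barrier from these points. The forecaster pictured a stretched, weakened C3-Br8 bond at the transition state. It reasoned that N5 would not need to come close to C3 before bromide left, and it guessed a length for each of the two bonds. The forecaster assumed that the ion pair would form exergonically, and it concluded that the transition state would be early.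

We turn now to the calculation. Energies are given in free energy (harmonic, 1 M) at ωB97M-V/def2-TZVP//B3LYP-D3(BJ)/ma-def2-SVP (with p functions on hydrogen) in a conductor-like polarizable continuum model of acetonitrile, unless something else is named, and a barrier is counted from the complex of the two partners; the geometries were optimised in that medium too. Let us ask which way the frontier orbitals of the two partners pair up. The gap from the HOMO of partner A to the LUMO of partner B at B3LYP-D3(BJ)/ma-def2-SVP (with p functions on hydrogen), 5.0 eV, is smaller than the gap from the HOMO of partner B to the LUMO of partner A at B3LYP-D3(BJ)/ma-def2-SVP (with p functions on hydrogen), 7.5 eV.

Next we go to the saddle point itself. The optimised structure has a single imaginary frequency of 225i cm-1 and an angle N5-C3-Br8 of 155° at the transition state. In that mode, N5-C3 makes up 49% of the stretching of the two forming and breaking bonds in the imaginary mode, and C3-Br8 makes up 51% of the stretching of the two forming and breaking bonds in the imaginary mode.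

We take the bond that must go. C3-Br8 enters the path with a C3-Br8 distance of 2.09 Å at the reactant end of the path. The saddle point has a C3-Br8 distance of 2.50 Å at the transition state. The forecast of 2.50 Å for C3-Br8 came out exactly right, which counts as a hit.

Now the bond that forms. The path closes on an N5-C3 distance of 1.55 Å at the product end of the path. At the saddle point we read an N5-C3 distance of 2.55 Å at the transition state. The forecast of 2.20 Å for N5-C3 came out 0.35 Å too short.

Lengths are one measure, so how far have the two bonds come in electronic terms? By bond order is meant the Wiberg bond order in the IAO basis, by charge the IAO charge, at B3LYP-D3(BJ)/ma-def2-SVP (with p functions on hydrogen). The structure has an N5-C3 bond order of 0.13 at the transition state and a C3-Br8 bond order of 0.44. N5-C3 stands at 12% of its change in bond order, and C3-Br8 stands at 47% of its change in bond order. The two forming and breaking bonds have made 30% of their change in bond order on average, with a synchronicity of 0.41 at the transition state. The blind forecast that the transition state would be early holds: the transition state is early.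

Let us put the charges on the board, each atom at both points. Br8 carries a charge of -0.26 e on Br8 at the reactant end of the path and a charge of -0.64 e on Br8 at the transition state. For C3 we write a charge of -0.03 e on C3 at the reactant end of the path and a charge of 0.08 e on C3 at the transition state. N5 has a charge of -0.23 e on N5 at the reactant end of the path and a charge of -0.20 e on N5 at the transition state.

Only the energies remain on our list. For the whole step the calculation has a -15.4 kcal/mol reaction energy in free energy (harmonic, 1 M) between the minima at the two ends of the path at ωB97M-V/def2-TZVP//B3LYP-D3(BJ)/ma-def2-SVP (with p functions on hydrogen) in a conductor-like polarizable continuum model of acetonitrile. The height of the saddle point comes last, and here we find a barrier in free energy (harmonic, 1 M) above the complex of the two partners at ωB97M-V/def2-TZVP//B3LYP-D3(BJ)/ma-def2-SVP (with p functions on hydrogen) in a conductor-like polarizable continuum model of acetonitrile that comes to 6.1 kcal/mol. The blind forecast of 12.0 kcal/mol for the barrier in free energy (harmonic, 1 M) above the complex of the two partners at ωB97M-V/def2-TZVP//B3LYP-D3(BJ)/ma-def2-SVP (with p functions on hydrogen) in a conductor-like polarizable continuum model of acetonitrile came out 5.9 kcal/mol too high.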